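The forecaster thought of one thing on seeing these structures: a four-membered lactone ring splitting into a ketone and a ketene. Let us put that in front of you. The reactant is `C[C@@:9]1(c2ccc([N+](=O)[O-])cc2)[CH2:4][C:8](=O)[O:2]1`. Its ring holds C9, C4, C8 and O2. C9 carries a methyl group and a para-nitrophenyl group, and C8 carries the carbonyl oxygen. The ring comes apart into `C[C:9](=[O:2])c1ccc([N+](=O)[O-])cc1` and `[CH2:4]=[C:8]=O`. Two ring bonds break, C4-C9 and O2-C8. C4-C8 rises to a double bond, and so does C9-O2.

Which ring bond should stretch the most? The forecaster reasoned from C9. It argued that stretching C4-C9 should place positive character on a tertiary benzylic carbon. The forecaster expected the methyl group and the aryl ring to support that character. The forecaster concluded that C4-C9 would be long at the transition state.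

What about O2-C8? The forecaster reasoned that this bond should stretch only moderately. It thought that the alkoxide and acylium characters of its cleavage would be less well stabilized.

How high should the barrier be? The forecaster reasoned that the products would lose the stabilization of an intact ester, so the reaction should be clearly uphill. It thought the barrier would be the price of breaking a carbon-carbon single bond and a carbon-oxygen bond in the ring.

And where should the transition state lie along the path? The forecaster concluded that it would lie in the middle because the step should be uphill and both bonds should be substantially lengthened.

Now you can open the calculation. You need a footing for the energies: unless something else is named, an energy here is an electronic energy at ωB97M-V/def2-TZVP on geometries from B3LYP-D3(BJ)/def2-SVP in the gas phase, and a barrier is counted from the reactant at its lowest located minimum.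

So how high is the pass? The calculation gives a barrier of 54.9 kcal/mol in electronic energy above the reactant at its lowest located minimum at ωB97M-V/def2-TZVP//B3LYP-D3(BJ)/def2-SVP in the gas phase. The blind forecast of 42.0 kcal/mol for the barrier in electronic energy above the reactant at its lowest located minimum at ωB97M-V/def2-TZVP//B3LYP-D3(BJ)/def2-SVP in the gas phase was 12.9 kcal/mol too low. And what does the whole reaction cost you? It comes to a reaction energy of 27.4 kcal/mol in electronic energy between the separate, relaxed molecules of the two sides at ωB97M-V/def2-TZVP//B3LYP-D3(BJ)/def2-SVP in the gas phase.

Back to the ring, then. You start from C4-C9 measuring 1.55 Å at the reactant end of the path. The optimised saddle point has C4-C9 measuring 2.42 Å at the transition state. The forecast of 2.20 Å for C4-C9 was 0.22 Å too short.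

Turn now to the other breaking bond. Its story opens with O2-C8 measuring 1.37 Å at the reactant end of the path. The saddle point then shows O2-C8 measuring 1.63 Å at the transition state. The forecast of 1.85 Å for O2-C8 was 0.22 Å too long.

Lengths are one way of looking at the ring, and bond orders are another. You need their convention as well: bond orders are Wiberg bond orders in the IAO basis and charges are IAO charges, at B3LYP-D3(BJ)/def2-SVP. What do the two breaking bonds look like at the saddle point? The calculation finds a bond order of 0.28 for C4-C9 at the transition state and a bond order of 0.59 for O2-C8. The two ring bonds that stay show a bond order of 1.37 for C4-C8 and a bond order of 1.29 for C9-O2.

How far has each breaking bond come? C4-C9 has covered 71% of the way to its product bond order, and O2-C8 has covered 44% of the way to its product bond order. On average the two breaking bonds stand at 57% of their change in bond order. The blind forecast that the transition state would be central holds: the saddle point is central.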